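Shown `C[C@H:7](c1ccoc1)[OH:3].C1C[C:6](=[O:1])C1>>C[C:7](c1ccoc1)=[O:3].C1C[CH:6]([OH:1])C1`, what does a forecaster think of at the start? The step drawn here, read from left to right, is an uncatalysed transfer of two hydrogens from an alcohol to a carbonyl group. Partner A is `C[C@@H:7]([OH:3])c1ccoc1`, which bears C7, O3, H3 and H7, and partner B is `[O:1]=[C:6]1CCC1`, which bears O1 and C6. C7 carries a methyl group, a furan ring, O3 and H7. Partner B is a ketone in a ring of four carbons. The drawing asks for two moves: H7 leaves C7 for C6, and H3 leaves O3 for O1. Meanwhile C7-O3 gains double-bond character and C6-O1 drops to a single bond.

The forecaster pictured both moves as one event through a single cyclic arrangement. It reasoned that no metal or acid would organise the partners, and it thought that only a weak contact between the alcohol and the carbonyl oxygen would hold them. The forecaster argued that charge would have to build on the oxygens while the carbon-hydrogen bond stretched, and that the barrier would pay for this. The groups should help. The furan ring was thought to spread the positive character at C7. The forecaster judged the ring ketone an eager taker of hydrogen at C6. It concluded that the barrier should sit below that of a plain alcohol and ketone pair, and that it should stay in the range of thermal concerted hydrogen exchanges.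

For the proton the forecaster expected a roughly symmetric passage between the oxygens, with H3 near the midpoint. It reasoned that O3-H3 would be slightly shorter than H3-O1, since the alcohol bond would start intact and the other would only be forming. The forecaster judged the hydrogen passing from C7 to C6 to be the main motion. A mildly exothermic step with a balanced donor and acceptor should then give a central transition state.

Any height needs a stated zero. Energies are given in electronic energy at ωB97M-V/def2-TZVP//B3LYP-D3(BJ)/def2-SVP in the gas phase and a barrier is counted from the complex of the two partners, unless something else is named. What does the step deliver overall? The calculation gives a -1.1 kcal/mol reaction energy between the minima at the two ends of the path, in electronic energy at ωB97M-V/def2-TZVP//B3LYP-D3(BJ)/def2-SVP in the gas phase. And how high is the saddle point? On the geometries optimised at B3LYP-D3(BJ)/def2-SVP, the saddle point's and those of the minima on both sides, the barrier in electronic energy above the complex of the two partners in the gas phase comes to 29.8 kcal/mol at B3LYP-D3(BJ)/def2-SVP, 32.6 kcal/mol at B3LYP-D3(BJ)/6-31G(d), 35.4 kcal/mol at M06-2X/6-311+G(d,p), 33.0 kcal/mol at ωB97X-D/def2-SVP and 35.9 kcal/mol at ωB97M-V/def2-TZVP. The blind forecast of 36.0 kcal/mol for the barrier in electronic energy above the complex of the two partners at ωB97M-V/def2-TZVP//B3LYP-D3(BJ)/def2-SVP in the gas phase came out 0.1 kcal/mol too high, which counts as a hit.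

Next, the geometry, beginning with the proton's old bond. The optimised path starts with O3-H3 measuring 0.97 Å at the reactant end of the path and then has O3-H3 measuring 1.15 Å at the transition state. The forecast of 1.18 Å for O3-H3 came out 0.03 Å too long, which counts as a hit. On the receiving oxygen the saddle point has H3-O1 measuring 1.24 Å, and the path ends with H3-O1 measuring 0.98 Å at the product end of the path. The blind forecast of 1.22 Å for H3-O1 at the transition state came out 0.02 Å too short, which counts as a hit. What of the hydrogen between the carbons? There the saddle point has H7-C7 measuring 1.37 Å and H7-C6 measuring 1.31 Å.

What does reaching this geometry cost each partner? The electronic distortion energy of partner B at B3LYP-D3(BJ)/def2-SVP in the gas phase, 16.8 kcal/mol, is smaller than that of partner A, 44.4 kcal/mol. Between the deformed partners the calculation finds an electronic interaction energy of -43.4 kcal/mol between the two distorted partners at the transition state at B3LYP-D3(BJ)/def2-SVP in the gas phase.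

Which orbital pairing has to be asked about? The gap from the HOMO of partner B to the LUMO of partner A at B3LYP-D3(BJ)/def2-SVP, 6.9 eV, is larger than the gap from the HOMO of partner A to the LUMO of partner B at B3LYP-D3(BJ)/def2-SVP, 5.6 eV. Lengths and orbitals still leave open what the electrons have done. The charges are IAO charges and the bond orders are of Wiberg's kind, in the IAO basis, at B3LYP-D3(BJ)/def2-SVP. Which way has charge moved? Partner A has given up 0.23 e of charge at the transition state, and partner B has taken up 0.23 e of charge at the transition state. The two heavy-atom bonds stand with C7-O3 with a bond order of 1.25 at the transition state and C6-O1 with a bond order of 1.33.

That leaves the look of the saddle point. H7-C7 has made 54% of its change in bond order, and H7-C6 has made 52% of its change in bond order. O3-H3 has made 45% of its change in bond order, and H3-O1 has made 46% of its change in bond order. On average the four forming and breaking bonds stand at 49% of their change in bond order, with a synchronicity of 0.95 at the transition state. The blind forecast that the transition state would be central holds: the saddle point is central.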